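What could the forecaster see, and what not? It had the two reactants, `CC(O)[C:1]#[CH:6]` and `N[NH:4][OH:9]`, the two products, `CC(O)[CH:1]=[CH2:6]` and `N[N:4]=[O:9]`, and the bonds that change. It saw no energy, no length and no bond order from any calculation.

What do the drawn structures say? C1-H4 forms and C6-H9 forms, while N4-H4 breaks and O9-H9 breaks. In the products the triple bond between the two carbons is drawn as a double bond, and the nitrogen-oxygen single bond is drawn as a double bond. The reacting atoms C1, H4, N4, O9, H9 and C6 make a ring of six atoms at the transition state.

How high did the forecaster expect the barrier to be? The forecaster reasoned that turning a triple bond into a double bond should release much energy. It reasoned that making the new nitrogen-oxygen double bond should cost comparatively little. The forecaster argued that this donor would profit less from giving up its hydrogens than a diimide-like one. It thought that an alkyne would be a reluctant acceptor because it must bend. From these points a moderate barrier was expected.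

Where did it expect the transition state to lie? The forecaster inferred from the large expected release of energy that the transition state would be early, with both hydrogens nearer the donor than the carbons.

Which of the two breaking bonds did it expect to be more stretched? The forecaster judged N4-H4 to be weak, because what remains on N4 should be stabilised by both neighbouring heteroatoms. The forecaster thought O9-H9 the intrinsically stronger bond, though it thought H9 the more acidic hydrogen. It expected N4-H4 to be somewhat more stretched and O9-H9 to be stretched less.

The energies are electronic energies at B3LYP-D3/TZVP in the gas phase, each side as the set optimised it, each molecule on its own: the energies and the saddle point come from the RGD1 data set, which assigned the saddle point to this reaction with a trained classifier and reports no path followed from it at a DFT level. Ours are the bond orders (Wiberg, IAO basis) and the IAO charges, at B3LYP-D3(BJ)/def2-SVP on the set's geometries.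

How long are the two breaking bonds at the saddle point? The optimised structure has N4-H4 at 1.10 Å at the transition state. The forecast of 1.25 Å for N4-H4 came out 0.15 Å too long, which counts as a hit. On the oxygen side the same structure shows O9-H9 at 1.37 Å. For this second length, the forecast of 1.12 Å for O9-H9 came out 0.25 Å too short. The guess that N4-H4 would be more stretched than O9-H9 does not hold.

What of the two new bonds to carbon? C1-H4 at the transition state, 1.62 Å, is longer than C6-H9, 1.25 Å.

How far has each bond come? For the pair around H4: N4-H4 stands at 21% of its change in bond order at the transition state, and C1-H4 stands at 19% of its change in bond order. For the pair around H9: O9-H9 stands at 61% of its change in bond order, and C6-H9 stands at 59% of its change in bond order. At the transition state, O9-H9 is further along than N4-H4. On average the four forming and breaking bonds stand at 40% of their change in bond order at the transition state. As to the place of the saddle point between the two sides, the blind forecast that the transition state would be early does not hold: the transition state is central.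

What are the energies? The calculation finds a -40.5 kcal/mol reaction energy. The way back has a 59.1 kcal/mol reverse barrier above the separate products. In the forward direction there is a barrier above the separate reactants that comes to 18.6 kcal/mol. The blind forecast of 20.0 kcal/mol for the barrier came out 1.4 kcal/mol too high, which counts as a hit.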